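This discussion sets side by side `[C-:3]#[O+:6].CN[C:11](=O)[NH:7]N>>CN[C:11](=O)[C:3](=[O:6])[NH:7]N`, the first reaction, and `O[C:13]1([OH:14])CC[CH2:12]1.N=[C:10]=[NH:2]>>[H]/N=[C:10](/[NH2:2])[CH2:12]CC[C:13](O)=[O:14]`, the second reaction.

The first reaction takes in carbon monoxide, drawn with a negative formal charge on carbon and a positive one on oxygen, and a methyl-substituted semicarbazide. The semicarbazide is built around one carbonyl carbon, C11, which carries a methylamino group on one side and the nitrogen N7 on the other; N7 in turn bears a terminal amino group. The carbon of carbon monoxide is C3, and its oxygen is O6. Reading across the arrow, N7-C11 breaks, C11-C3 forms and N7-C3 forms, so C3 ends up between the carbon and the nitrogen that were bonded at the start. The bond C3-O6, triple in the drawing of carbon monoxide, is drawn double in the product. That product holds two carbonyl groups joined directly, with the methylamino group at one end and N7 with its terminal amino group at the other. Carbon monoxide brings no hydrogen with it. The hydrogens of the semicarbazide sit on the methyl group and on the three nitrogens, and each stays on the atom that carries it in the drawing. In the calculation, three of the four named atoms form a ring at the saddle point, and a bond that changes lies outside it.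

The level is ωB97M-V/def2-TZVP on geometries from B3LYP-D3(BJ)/def2-SVP in the gas phase throughout; each barrier is counted from the separated molecules. Temperature 298.15 K; zero-point and thermal terms from a frequency calculation at B3LYP-D3(BJ)/def2-SVP. For the first reaction, in kcal/mol: 65.4 in electronic energy, 65.7 with zero-point energy, 64.5 as an enthalpy, 76.4 as a free energy (harmonic, 1 atm), 74.5 as a free energy (low modes after Grimme, 1 M).

The second reaction takes in a cyclobutane diol and the parent carbodiimide. The diol carries both its hydroxyl groups on one ring carbon, C13; one hydroxyl oxygen is O14, and it bears the hydrogen H14. The ring methylene C12 is bonded directly to C13, and two further methylene carbons complete the ring of four carbons. The carbodiimide has a central carbon, C10, doubly bonded to two nitrogens, each of which bears one hydrogen; one of these nitrogens is N2. Across the arrow, C12-C13 breaks and C12-C10 forms, so the ring opens and its carbon chain ends on the carbodiimide carbon. O14-H14 breaks and N2-H14 forms, which carries H14 from oxygen to nitrogen. C13-O14 rises to a double bond, and C10-N2 drops to a single bond. The product is an open chain of five carbons, with a carboxylic acid at C13 on one end and an amidine at C10 on the other. The remaining hydrogens stay on the other hydroxyl group, the three methylene carbons and both nitrogens. The calculation has the reacting atoms in a ring of six atoms at the saddle point.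

For the second reaction, in kcal/mol: 68.7 in electronic energy, 67.5 with zero-point energy, 67.1 as an enthalpy, 78.3 as a free energy (harmonic, 1 atm), 76.7 as a free energy (low modes after Grimme, 1 M). From 1 atm to 1 M both free-energy barriers fall by 1.9 kcal/mol at 298.15 K (RT ln 24.46): in each reaction two molecules become one saddle point. The low modes' treatment after Grimme moves the first reaction's barrier by about -0.1 and the second's by about +0.3 kcal/mol in the last step, apart from the standard state.

The drawings of the two reactions have a common motif. In both, a new carbon-carbon bond appears at a carbon that starts with multiple bonds to heteroatoms, and the other carbon of that new bond loses a bond to a heavy atom. In much else they part. The first reaction ends with two adjacent carbonyl groups; the second reaction starts from a ring of four carbons and ends with an acid and an amidine at opposite ends of a chain. A hydrogen passes between heavy atoms in the drawing of the second reaction alone. Side by side, one or more of the bonds that form or break in the second reaction end at a hydrogen atom, in the first reaction none does; both start from two molecules and end as one; the two are paired because their electronic barriers lie within 5.0 kcal/mol, their heavy atoms within three, they share no molecule and are not of one class. The second reaction's barrier is the higher in both: by 3.3 kcal/mol in electronic energy and by 2.2 kcal/mol in free energy (low modes after Grimme, 1 M), a gap narrower by 1.1 kcal/mol. Zero-point energy gives +1.5, the step to enthalpy -0.8, the step to free energy +0.7 and the last step -0.3 kcal/mol to the first reaction's barrier less the second's; a plus raises the first reaction's barrier against the second's. The largest of the four parts is that of zero-point energy; in 57 of every 100 pairs of this kind (a hydrogen at the changing bonds in one reaction alone; both from two molecules to one) chosen as this one is, computed alike, in which one step leads at all, the same step leads; what zero-point energy gives, the step to enthalpy takes back in part. Zero-point energy shifts the second reaction's barrier by -1.2 and the first reaction's by +0.3 kcal/mol; the lower of the two steps is the second reaction's.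

The bond O14-H14 that breaks is the hydroxyl bond on C13, a ring carbon of the cyclobutane diol. The drawings show seven bonds to hydrogen at the start of the first reaction and ten at the start of the second. Above 2,500 cm-1 the first reaction has seven modes in the two separate molecules and seven at the saddle point, the second ten and nine; in both the first count equals the number of bonds to hydrogen atoms; in the second reaction one bond to hydrogen breaks, O14-H14, and one such mode is missing at the saddle point; in the first reaction none breaks and none is missing. The modes above 2,500 cm-1 move the first reaction's barrier by -0.4 and the second's by -5.6 kcal/mol: the second reaction's part is the lower; all other modes together move the first's by +0.7 and the second's by +4.4 kcal/mol. As in 67 of 100 pairs of this kind, the reaction with a hydrogen among the atoms whose bonds form or break has the lower zero-point step; this share is counted over all pairs of the kind, and asks only which zero-point step is the lower. Stretches of bonds to hydrogen make up the modes above 2,500 cm-1; the second reaction's saddle point has one such stretch fewer than the two separate molecules, that of the bond to hydrogen that breaks, and that stretch's zero-point energy comes off the barrier; of the gap of 5.2 kcal/mol that the modes above 2,500 cm-1 put between the two zero-point steps, all other modes together close 3.7 kcal/mol again.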